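How high is the barrier of this step? Hold that question for now and begin with the drawing, where every answer here starts. Here is the step, start on the left and end on the right: `O[C@@H](COc1cccc2c1CC[C:3]2=[O:5])CN1CCCCC1.[RuH:6]<-1<-2<-3<-4<-5<-6([O]CC[NH:4]6C)<-[c]6(C(C)C)[cH]5[cH]4[c]1([cH]2[cH]36)C>>O[C@@H](COc1cccc2c1CC[C@@H:3]2[OH:5])CN1CCCCC1.[Ru:6]<-1<-2<-3<-4<-56(<-[cH]7[cH]5[c]1([cH]2[cH]3[c]74C)C(C)C)[N:4](CC[O]6)C`. OrbMol v2 (a neural network potential) produced geometries and energies. Read the marks on the metal before anything else. Arrows mark atoms through which ligands lend electrons to the metal, and neighbouring carbons with arrows are held side-on as one unit.

What sits on the metal? The ligands of Ru6 at the start include cymene and an amino alkoxide. Ru6 itself also holds H6, and N4, the amine nitrogen bonded to Ru6, holds H4. And the other partner? It is an indanone: C3 and O5 make its carbonyl, and a side chain on the benzene ring carries a hydroxyl group and ends in a piperidine ring.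

Which atoms move? As drawn, C3-H6 and O5-H4 form, and Ru6-H6 and N4-H4 break. What kind of step is this? What happens here is the reduction of a carbonyl group by a ruthenium hydride and the amine bound beside it. Where does it stand in the whole cycle? This is a single step of the cycle, from a complex taken as formed.

Now take the questions the drawing leaves open. How do the two partners lie? At the start and at the end the two drawn molecules lie together as one complex. Which side of the carbonyl meets the metal? The aromatic ring on C3 points away from the ring ligand of Ru6, and the opposite arrangement was not computed. What lies along the way? The path runs through to the alcohol, and it is less sure that no ion pair, with the hydride alone moved, lies on the way behind a saddle point of its own.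

Now the shape: what are H6 and H4 doing? The hydride still bridges metal and carbon at the saddle point, nearer to carbon, while the proton is on the move. Take H6 first. At the top C3-H6 stands at 1.20 Å, and Ru6-H6 reads 1.95 Å at the top. Now follow H4. At the top O5-H4 comes to 1.34 Å, and N4-H4 is 1.17 Å at the top. How are the atoms lined up along each transfer? The angle Ru6-H6-C3 is 155° at the top, and at the top the angle N4-H4-O5 comes to 171°. And the frame around them? Ru6-N4 reads 2.11 Å at the top, and O5-C3 is 1.33 Å at the top. What about the two ends? Bond lengths at the start and the end are left out, as too few were checked.

Now you can return to the opening question. OrbMol v2 imitates ωB97M-V/def2-TZVPD, and a small network taught at this level on similar steps corrected its electronic energies. Here is the answer you have been waiting for. Gas-phase electronic energy is meant, measured from the starting minimum. You get an 18.4 kcal/mol barrier, with 12.5 kcal/mol for the reverse step. One arrangement and conformer of the partners was followed, and a lower one is not ruled out. And the finish? The end lies 5.9 kcal/mol above the start. Keep one last point beside these figures. Electronic energies hold no zero-point energy, and a hydrogen moves in this step.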